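`Clc1cc(c([C:2](=[CH2:7])C(Nc2ccc(cc2)Cl)=O)cc1)Cl.C[C:1](C)C`

How far apart are C7 and C1 at the transition state of the step `Clc1cc(c([C:2](=[CH2:7])C(Nc2ccc(cc2)Cl)=O)cc1)Cl.C[C:1](C)C>>[CH2:7]([C:2](C(Nc1ccc(cc1)Cl)=O)c1c(Cl)cc(cc1)Cl)[C:1](C)(C)C`? The change drawn is an attack of a carbon radical on the unsubstituted end of an alkene that bears a carbonyl group. The tert-butyl radical brings C1, the carbon with the unpaired electron, and three methyl groups sit on it. In the substrate, C7 is the methylene carbon: it carries two hydrogens and is doubly bonded to C2. C2 bears the two substituents of the alkene, the carbonyl group of an amide and a benzene ring with two chlorine atoms. The amide nitrogen carries a second ring, a benzene ring with one chlorine atom. One bond forms, C7-C1, and none breaks. In the product, C7-C2 has dropped to a single bond and C2 is the radical carbon. Two questions arise from these drawings. What length does the forming bond have at the saddle point, and what has happened to the alkene bond there? The substrate provides the reference for the alkene bond, with C7-C2 at 1.33 Å in the path's first minimum. The optimised saddle structure shows C7-C1 measuring 2.37 Å at the saddle point, beside C7-C2 measuring 1.35 Å at the saddle. The product structure has C7-C1 measuring 1.55 Å at the product end, together with C7-C2 at 1.49 Å at the path's product end. What remains is the energy: how large is the barrier, and where does the step finish? Here, barriers count from the complex of both partners, as gas-phase electronic energy. OrbMol v2 (a neural network potential) provided both geometries and energies. The computation shows a 1.0 kcal/mol barrier. For the step as a whole, it gives a -28.3 kcal/mol reaction energy, from the first minimum to the last. One conformer and arrangement of the partners was followed, and a lower one is not ruled out. The potential imitates ωB97M-V in def2-TZVPD.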